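`[cH:3]1[c:4](ccc(OCc2ccc(cc2Cl)Cl)c1)[N:2]1[C@@H:6]([CH2:8][CH2:1][CH2:9][CH2:5]1)[CH2:7]C(O)=O`

We begin with the groups that flank the ring: an aryl ring on N2, joined through N2-C4 and carrying a dichlorobenzyl ether at its far edge, and an acetic acid arm on C6, joined through C6-C7. We put the whole molecule on the board: `[cH:3]1[c:4](ccc(OCc2ccc(cc2Cl)Cl)c1)[N:2]1[C@@H:6]([CH2:8][CH2:1][CH2:9][CH2:5]1)[CH2:7]C(O)=O` The moving part is the saturated ring itself, C6-C8-C1-C9-C5-N2, with N2 and C6 as its two substituted members. The step is a piperidine ring leaving its chair. The chair is the one in which C7 on C6 is axial. The path starts from this chair, which need not be the lower one. OrbMol v2 (a neural network potential) produced both energies and geometries. A chair stands at the start and a twist-boat at the end.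

The forecaster began at N2, where overlap with the aryl ring flattened the nitrogen and pushed its substituent toward the mean ring plane, crowding any equatorial group on C6 against the ortho hydrogen at C3; that accounted for C7 standing axial in a well-relaxed start. Leaving the chair meant forcing the torsions around C8, C1, C9 and C5 through eclipsing, and the forecaster took the price paid by plain cyclohexane as the yardstick. The flattened N2 had already softened the torsions around it, which argued for a barrier a little under that price. For the end state the forecaster started from the gap found in simple saturated rings and trimmed it, reasoning that the nitrogen tolerated twist forms and that the arm on C6 could go pseudo-axial, clear of the aryl group. Some of that trim came back, the forecaster allowed, if the twist weakened a gas-phase contact from the acid hydrogen toward N2 or the aryl face. The distant dichlorobenzyl ether was judged a spectator.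

Now we walk the ring along the computed path. The total pucker of the ring moves from 0.55 Å through 0.56 Å at the top of the barrier to 0.78 Å. The angle sum at N2 moves from about 350° through 353° at the top of the barrier to about 350°. The departure from flat about N2-C4 measures about 30° at the top of the barrier.

Then we turn to the energies. The measure is gas-phase electronic energy, from the first minimum, where nothing else is named. Leaving the chair costs a 10.4 kcal/mol barrier in electronic energy. The path started from one initial conformer. The forecast of 9.5 kcal/mol for the barrier in electronic energy lay 0.9 kcal/mol too low. Thermal terms give a barrier of 10.3 kcal/mol in free energy at 298 K, low modes after Grimme. The second minimum sits 3.2 kcal/mol above the first in electronic energy. In free energy at 298 K, the end minus the start is 3.0 kcal/mol. The guess of 4.5 kcal/mol for end minus start in electronic energy lay 1.3 kcal/mol too high. The potential imitates ωB97M-V/def2-TZVPD. We also read off a return barrier of 7.2 kcal/mol in electronic energy. This is the first leg of a ring inversion; the way on to the other chair was not computed.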